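`CC(C)[C@@H:2]1[CH2:6][c:1]2[cH:5][cH:11][cH:9][cH:8][c:10]21`

Which bonds have to be made and broken between C2, C6, C1 and C10 in `CC(C)[C@@H:2]1[CH2:6][c:1]2[cH:5][cH:11][cH:9][cH:8][c:10]21>>CC(C)/[CH:2]=[c:10]1/[c:1](=[CH2:6])[cH:5][cH:11][cH:9][cH:8]1`? The step drawn here, read from left to right, is an electrocyclic ring opening of a cyclobutene.

What is the reactant? It has two fused rings. A benzene ring runs through C1, C5, C11, C9, C8 and C10, and a four-membered ring runs through C1, C6, C2 and C10. The two rings share the C1-C10 bond.

What sits on the four-membered ring? C6 is a methylene carbon, bonded to C1 and C2. C2 is a stereocentre and bears one hydrogen and an isopropyl group, with C6 and C10 as its ring neighbours. C1 and C10 are the fusion carbons and carry no hydrogen.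

Which connection is lost? C2-C6 breaks, and this opens the four-membered ring. No pair of atoms that stands apart in the reactant becomes bonded, so the step makes no new connection; every other change lies in the order of a bond.

Which orders change? C2-C10 rises to a double bond, and so does C1-C6. C1-C10 drops to a single bond. Around the six-membered ring, C1-C5, C11-C9 and C8-C10 drop to single bonds, while C5-C11 and C9-C8 rise to double bonds.

What is new in the product? The six-membered ring now carries two exocyclic double bonds on neighbouring carbons. C6 has become a terminal methylene group. C2 is no longer a stereocentre: it bears one hydrogen and the isopropyl group, which stands trans to C1 across the new double bond.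

Gas phase, electronic energies, barriers from the reactant at its lowest located minimum; the geometries come from B3LYP-D3(BJ)/def2-SVP. The barrier of this step: 40.5 kcal/mol at B3LYP-D3(BJ)/def2-SVP; 37.7 kcal/mol at B3LYP-D3(BJ)/def2-TZVP; the move, -2.8 kcal/mol. Eight of ten of the 208 steps of its class computed alike show a move between -2.4 kcal/mol and -1.6 kcal/mol, with a median of -2.1 kcal/mol: this step lies under the lower end of that span. The barrier at B3LYP-D3(BJ)/def2-SVP with the class's median added came within 0.5 kcal/mol of the barrier at B3LYP-D3(BJ)/def2-TZVP in eight of ten or more of these steps: allow for as much on a next step of the class. Tried on this step: 38.4 kcal/mol expected, 37.7 kcal/mol found at B3LYP-D3(BJ)/def2-TZVP: off by 0.7 kcal/mol, outside the allowance.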